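`COC(=O)[C@H:6]1[CH2:3][C:5](=O)[N:4]1C`

C3-C5, C6-N4, C3-C6 and N4-C5 are the four bonds at stake in `COC(=O)[C@H:6]1[CH2:3][C:5](=O)[N:4]1C>>COC(=O)[CH:6]=[CH2:3].C[N:4]=[C:5]=O`. The step drawn here, read from left to right, is a [2+2] cycloreversion of a beta-lactam to an alkene and an isocyanate.

The reactant, `COC(=O)[C@H:6]1[CH2:3][C:5](=O)[N:4]1C`, is built on a four-membered ring whose members run from C6 to C3, on to C5, on to N4 and back to C6. C5 is the carbonyl carbon of the ring amide: it carries an exocyclic oxygen by a double bond and is joined to C3 and N4. N4 is the amide nitrogen, and beyond its ring bonds to C5 and C6 it bears a methyl group. C3 is a methylene carbon with two hydrogens, joined to C5 and C6. C6 bears one hydrogen and a methyl ester group, and it is the stereocentre of the molecule as drawn. The bonds to the ester group and to the methyl group are the same on both sides of the equation.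

Two bonds break, C3-C5 and C6-N4, and these two stand opposite each other in the ring. The other two ring bonds stay in place: C3-C6 rises to a double bond, and N4-C5 rises to a double bond. Each ring atom therefore takes part in two of the changing bonds. The equation fixes the two ends of the step and says nothing on the timing of these changes.

What is new in the alkene `[CH2:3]=[CH:6]C(=O)OC` is the double bond between C3, now a methylene end, and C6, which now bears its hydrogen and the ester group and is a stereocentre no longer. What is new in the isocyanate `C[N:4]=[C:5]=O` is the double bond between N4 and C5, and C5 now bears two double bonds, one to N4 and one to oxygen.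

In this class one molecule passes through the saddle point; level, geometries and harmonic frequencies: B3LYP-D3(BJ)/def2-SVP, gas phase; both barriers count from the reactant at its lowest located minimum. Added here is the change in zero-point energy, the energy that a molecule's vibrations keep even at absolute zero. This reaction's barrier: 56.8 kcal/mol in electronic energy, 53.7 kcal/mol with zero-point energy; the correction is -3.1 kcal/mol. 43 reactions counted for the class: a median correction of -3.3 kcal/mol, four in five between -3.5 kcal/mol and -2.5 kcal/mol. Among these reactions a correction of -3.3 kcal/mol brought the electronic barrier to the one with zero-point energy, within a margin of 0.8 kcal/mol, in at least four cases in five. Here: 53.5 kcal/mol with the median correction, 53.7 kcal/mol by the calculation: 0.2 kcal/mol apart, inside the margin.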